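The bonds that have to be made and broken are read from `CC(C)(C)OC(C)(C)[CH:6]=[O+:4][BH3-:5]>>CC(C)(C)OC(C)(C)[CH2:6][O:4][BH2:5]`. H5-C6 forms. B5-H5 breaks. As drawn, from left to right, this step is a hydride shift from boron to carbon in the Lewis adduct of a borane and a carbonyl compound.

The reactant, `[BH3-:5][O+:4]=[CH:6]C(C)(C)OC(C)(C)C`, is an aldehyde bound through its oxygen to boron. O4 stands between the two reacting centres, joined to C6 by a double bond and to B5 by a single bond. The formal charges of the reactant sit on neighbouring atoms: O4 is drawn with a positive charge and B5 with a negative one. B5 has four neighbours: O4 and three hydrogens, with H5 among those hydrogens. C6 has three neighbours: O4, one hydrogen of its own and a carbon that bears no hydrogen. That neighbouring carbon carries two methyl groups and the oxygen of a tert-butyl ether. The ether oxygen is therefore attached one carbon away from C6, and the tert-butyl group on its far side also has a central carbon with no hydrogen. The two carbons flanking the ether oxygen thus both carry three carbon or oxygen groups besides each other's link through that oxygen.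

H5 travels from B5 to C6, and these two atoms are both attached to O4. In the product, `[BH2:5][O:4][CH2:6]C(C)(C)OC(C)(C)C`, C6 has four neighbours: O4, the former H5, its own hydrogen and the same carbon as in the reactant. C6 now carries two hydrogens. C6-O4 drops to a single bond. B5 has three neighbours, O4 and the two hydrogens that stay on it. O4 is a neutral oxygen bonded to C6 and to B5, and the formal charges of the reactant are gone from both O4 and B5. The aldehyde has thereby become an alkoxy group on boron. The two methyl groups, the carbon that holds them and the tert-butoxy group are drawn alike on both sides of the reaction. The change is confined to C6, O4, B5 and H5.

At B3LYP-D3(BJ)/def2-SVP in the gas phase: electronic energies, counted from the minimum at the reactant end of the path; a bond's progress is the share made of its change in Wiberg bond order between the path's two ends. This step's barrier is 16.7 kcal/mol and its reaction energy -34.3 kcal/mol. The saddle point has H5-C6 at 2.00 Å (bond order 0.09) and B5-H5 at 1.25 Å (bond order 0.83). On the mean the two forming and breaking bonds have come 12% of their way at the saddle point; the 238 steps of its class computed alike show a median of 9%, eight of ten between 5% and 13%: this step lies at the upper edge of that span, within a point of its end. These steps split at their median reaction energy, -37.7 kcal/mol: the more downhill half has its saddle points at a median of 11%, the other half at 8%: 3 points apart, the more downhill half the further along, but step by step the tie is weak (a correlation of -0.25 between reaction energy and progress; short of -0.50): in this class the two halves do not part clearly; this step is of the less downhill half. Its class beside two others computed alike, in the order of their median reaction energies; each gives that median and the median of how far the bonds have come at the saddle points: this step's own class, 238 steps: -37.7 kcal/mol, 9%; 221 steps of the kind a [3,3]-sigmatropic rearrangement of an allylic imidate to an amide (the Overman type): -20.4 kcal/mol, 44%; 51 steps of the kind a ring opening of an aziridine to an azomethine ylide: -1.2 kcal/mol, 58%. A next step of this step's class has 4 points to allow for around the class's median: eight of ten or more of its steps keep within that. At the more reliable ωB97M-V/def2-TZVP the median reaction energy for the ring opening of an aziridine to an azomethine ylide would be about +7 kcal/mol in place of -1.2 kcal/mol, so over half of the steps counted for it are uphill, not downhill.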